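`C=[C:3]([N:7]=[CH2:6])[NH:4][C:2](=C)C`

Let us start with the bonds. C2-N7 forms, and N4-C2 breaks. That is the whole of the drawn change, and we can follow it on the board: `C=[C:3]([N:7]=[CH2:6])[NH:4][C:2](=C)C>>C=[C:3]([N+:7](=[CH2:6])[C:2](=C)C)[NH-:4]`.

In the reactant `C=[C:3]([N:7]=[CH2:6])[NH:4][C:2](=C)C`, C3 carries both nitrogens. N4 is the amine nitrogen with one hydrogen, and it holds the isopropenyl carbon C2. N7 is the imine nitrogen, doubly bonded to the methylene carbon C6. In the product `C=[C:3]([N+:7](=[CH2:6])[C:2](=C)C)[NH-:4]`, the isopropenyl group stands on N7. So the group moves from one nitrogen on C3 to the other, N4 to N7. As drawn, N7 then has a formal positive charge and keeps its double bond to C6, while N4 keeps its hydrogen and has a formal negative charge. A neutral molecule becomes one with two separated formal charges, and no atom leaves.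

Now we need energies, and we have to say what we mean by them. For everything that follows, the level is B3LYP-D3(BJ)/def2-SVP in the gas phase and the energies are given in electronic energy, unless something else is named; a barrier is counted from the minimum at the reactant end of the path. The saddle point and the two minima beside it were optimised at this level, and the other levels are single points on those structures.

Here are our questions. How high is the climb for passing the isopropenyl group across? What does the dispersion term do to that number? What does going to the other level do to it? And where does the charge-separated product lie relative to the reactant?

We take the shifts before the barriers themselves. On the dispersion term, at B3LYP-D3(BJ)/def2-SVP, in electronic energy, the D3(BJ) dispersion term moves the barrier, counted from the minimum at the reactant end of the path, by 0.4 kcal/mol, which counts as about the same. For the other level, set against B3LYP-D3(BJ)/def2-SVP, ωB97M-V/def2-TZVP//B3LYP-D3(BJ)/def2-SVP moves the barrier, counted from the minimum at the reactant end of the path, by 0.8 kcal/mol, which counts as about the same, both in electronic energy in the gas phase.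

Now the barriers, level by level: on the geometries optimised at B3LYP-D3(BJ)/def2-SVP, the saddle point's and those of the minima on both sides, the barrier in electronic energy above the minimum at the reactant end of the path in the gas phase comes to 67.9 kcal/mol at B3LYP-D3(BJ)/def2-SVP, 68.3 kcal/mol at B3LYP/def2-SVP and 67.1 kcal/mol at ωB97M-V/def2-TZVP.

That leaves the two ends of the path. At the geometry's own level the calculation finds a reaction energy in electronic energy between the minima at the two ends of the path at B3LYP-D3(BJ)/def2-SVP in the gas phase that comes to 39.9 kcal/mol. With the dispersion term left out we have a reaction energy in electronic energy between the minima at the two ends of the path at B3LYP/def2-SVP//B3LYP-D3(BJ)/def2-SVP in the gas phase that comes to 41.2 kcal/mol. The third level yields a reaction energy in electronic energy between the minima at the two ends of the path at ωB97M-V/def2-TZVP//B3LYP-D3(BJ)/def2-SVP in the gas phase that comes to 40.1 kcal/mol.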